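In `COCc1cc[c:1]([N:9]=[N+:4]=[N-:7])[n:5]c1>>COCc1cc[c:1]2[n:9][n:4][n:7][n:5]2c1`, the one bond that has to be made joins N5 to N7, and no bond has to be broken. The step drawn here, read from left to right, is an azide-tetrazole ring closure.

The reactant is a pyridine with two substituents. C1, the ring carbon next to the ring nitrogen N5, carries the azide chain through N9, and the ring carbon opposite C1 carries a methoxymethyl group. Along the chain, N9 is double-bonded to N4 and N4 is double-bonded to N7, with a formal positive charge on N4 and a formal negative charge on N7, the terminal atom, whose only partner is N4. N5 has two bonded neighbours, both ring carbons, and no formal charge. The product is a neutral bicycle, a tetrazole fused to a six-membered ring, with no formal charge on any atom. N5 is now a bridgehead, bonded to C1, to its other ring carbon and to N7. The new ring runs from C1 through N9, N4 and N7 to N5, and it shares C1 and N5 with the six-membered ring. C1-N9 gains double-bond character.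

A reaction energy is the difference between the reactant and the product, each at its lowest located minimum; all energies are electronic energies in the gas phase; the two levels differ in how the energy is computed, not in the structures: the geometries are those of B3LYP-D3(BJ)/def2-SVP. At B3LYP/def2-SVP this step's reaction energy is 1.8 kcal/mol; at B3LYP-D3(BJ)/def2-SVP it is 1.0 kcal/mol: the reaction energy shifts by -0.8 kcal/mol. For this class (401 counted steps), the shift has its median at -0.8 kcal/mol; -1.2 kcal/mol to -0.3 kcal/mol holds eight of ten; among those counted, this step lies inside that span. As to a further step of the class, its reaction energy at B3LYP/def2-SVP less 0.8 kcal/mol stands for the one at B3LYP-D3(BJ)/def2-SVP, with a margin of 0.5 kcal/mol, that span's farthest reach from its median; it is the shift's spread that the margin measures: how near either level comes to the true value is another matter. On this step 1.8 kcal/mol less 0.8 kcal/mol gives 1.0 kcal/mol, which is the value computed at B3LYP-D3(BJ)/def2-SVP to the tenth. For steps of this kind the more reliable ωB97M-V/def2-TZVP puts the reaction energy about 6 kcal/mol lower than B3LYP-D3(BJ)/def2-SVP does, which would make it about -5 kcal/mol for this step. In electronic energy the step is therefore downhill, not uphill.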